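I start from the drawing: `C/[N:4]=[C:1](\C1CC1)[CH-:7][N+:9]#[C:8]c1ccccc1>>C[n:4]1[c:1](C2CC2)[cH:7][n:9][c:8]1-c1ccccc1`. N4 carries a methyl group and is double-bonded to C1. C1 carries a cyclopropyl group and is joined to C7. C7 has one hydrogen and the formal negative charge. C7 is bonded to N9, which has the formal positive charge. N9 is triple-bonded to C8, and C8 carries a phenyl group. So the chain runs N4, C1, C7, N9, C8, and its two ends are N4 and C8.

The step drawn here, read from left to right, is a ring closure of a C-imidoyl nitrile ylide to an imidazole.

Now I count what must change. One bond forms: C8-N4. The product has a five-membered ring, and it is neutral as drawn. C1-N4 drops to a single bond. C7-C1 rises to a double bond. C8-N9 is triple on the left and a ring bond on the right. The methyl, cyclopropyl and phenyl groups stay on their atoms.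

I turn to the calculation. The saddle point and the minima on both sides were optimised at B3LYP-D3(BJ)/def2-SVP. The other two levels, M06-2X/6-311+G(d,p) and PBE0-D3(BJ)/def2-TZVP, are single points on those geometries. I have two questions. How high is the barrier to closing C8-N4? How far does that number differ from level to level?

The setting, unless another is named: electronic energy, B3LYP-D3(BJ)/def2-SVP, the gas phase, with a barrier measured from the reactant at its lowest located minimum.

I take the shifts one level at a time. Going from B3LYP-D3(BJ)/def2-SVP to M06-2X/6-311+G(d,p)//B3LYP-D3(BJ)/def2-SVP, in electronic energy in the gas phase, moves the barrier, counted from the reactant at its lowest located minimum, by 0.4 kcal/mol: the two values count as about the same. On to the next level. Going from B3LYP-D3(BJ)/def2-SVP to PBE0-D3(BJ)/def2-TZVP//B3LYP-D3(BJ)/def2-SVP, in electronic energy in the gas phase, moves the barrier, counted from the reactant at its lowest located minimum, by 0.3 kcal/mol: the two values count as about the same.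

Now I want the barriers themselves, in the same order, with the geometry's own level at the head. One set of structures, the saddle point and the minima on both sides as optimised at B3LYP-D3(BJ)/def2-SVP, gives a barrier in electronic energy above the reactant at its lowest located minimum in the gas phase of 1.5 kcal/mol at B3LYP-D3(BJ)/def2-SVP, 1.9 kcal/mol at M06-2X/6-311+G(d,p) and 1.2 kcal/mol at PBE0-D3(BJ)/def2-TZVP.

I finish with the reaction energies, in that order again. The step has a reaction energy of -61.7 kcal/mol at B3LYP-D3(BJ)/def2-SVP in the gas phase, in electronic energy, between the reactant and the product, each at its lowest located minimum. Then comes a reaction energy of -67.6 kcal/mol at M06-2X/6-311+G(d,p)//B3LYP-D3(BJ)/def2-SVP in the gas phase, in electronic energy, between the reactant and the product, each at its lowest located minimum. The third value is a reaction energy of -66.9 kcal/mol at PBE0-D3(BJ)/def2-TZVP//B3LYP-D3(BJ)/def2-SVP in the gas phase, in electronic energy, between the reactant and the product, each at its lowest located minimum.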